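The diene `CC(C)(C)[C:3]([CH:9]=[CH2:7])=[CH2:2]` and the nitroalkene `O=[N+]([O-])[CH:4]=[CH2:8]` can join in four ways, and all four start from these same two molecules. The tert-butyl group stands on C3, the nitro group on C4. The methylene ends of the diene are C2 and C7; the nitroalkene offers C4 and its methylene end C8. In the two para paths the new bonds are C7-C4 and C2-C8, as in `CC(C)(C)[C:3]([CH:9]=[CH2:7])=[CH2:2].O=[N+]([O-])[CH:4]=[CH2:8]>>CC(C)(C)[C:3]1=[CH:9][CH2:7][C@@H:4]([N+](=O)[O-])[CH2:8][CH2:2]1`. In the two meta paths the partners are exchanged, and the new bonds are C7-C8 and C2-C4, as in `CC(C)(C)[C:3]([CH:9]=[CH2:7])=[CH2:2].O=[N+]([O-])[CH:4]=[CH2:8]>>CC(C)(C)[C:3]1=[CH:9][CH2:7][CH2:8][C@@H:4]([N+](=O)[O-])[CH2:2]1`. Each pairing comes in an exo and an endo form, whose products were computed as mirror images, but the configuration at C4 is arbitrary, as each path gives both enantiomers. In every case the reacting atoms form a ring of six atoms at the transition state, and the product is a cyclohexene whose double bond lies between C9 and C3.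

Three questions are open. How far has each new bond come at the saddle point? What charge do the four bonding carbons carry there? How high is each barrier from the common zero?

On terms, by bond order is meant the Wiberg bond order in the IAO basis, by charge the IAO charge, at B3LYP-D3(BJ)/def2-SVP. The exo para path comes up at the start: C7-C4 has covered 25% of the way to its product bond order at the transition state of the exo para path, while C2-C8 has covered 43% of the way to its product bond order. As for the pair, at the transition state of the exo para path, C7-C4 is less advanced than C2-C8. The ends of the diene appear as C7 with a charge of -0.24 e at the transition state of the exo para path and C2 with a charge of -0.26 e, the carbons of the nitroalkene as C4 with a charge of -0.13 e and C8 with a charge of -0.25 e.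

Turning to the endo meta path, C7-C8 has covered 41% of the way to its product bond order at the transition state of the endo meta path, and C2-C4 has covered 23% of the way to its product bond order. For this pair, at the transition state of the endo meta path, C2-C4 is less advanced than C7-C8. The nitro-bearing carbon is found as C4 with a charge of -0.12 e at the transition state of the endo meta path, its methylene neighbour as C8 with a charge of -0.25 e.

In the exo meta path, C7-C8 has covered 38% of the way to its product bond order at the transition state of the exo meta path, and C2-C4 has covered 24% of the way to its product bond order.

In the endo para path, C7-C4 has covered 23% of the way to its product bond order at the transition state of the endo para path, and C2-C8 has covered 42% of the way to its product bond order. Here C2-C8 is further along than C7-C4 at the transition state of the endo para path. Regarding the position of the saddle points along the reaction, the transition state is early in all four paths.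

The barriers can now be taken up. Throughout, energies are given in electronic energy at ωB97M-V/def2-TZVP//B3LYP-D3(BJ)/def2-SVP in the gas phase, unless something else is named, and a barrier is counted from the separated molecules. The calculation gives a barrier on the exo para path of 13.1 kcal/mol in electronic energy above the separated molecules at ωB97M-V/def2-TZVP//B3LYP-D3(BJ)/def2-SVP in the gas phase. Next comes a barrier on the endo meta path of 12.4 kcal/mol in electronic energy above the separated molecules at ωB97M-V/def2-TZVP//B3LYP-D3(BJ)/def2-SVP in the gas phase. The third path has a barrier on the exo meta path of 13.8 kcal/mol in electronic energy above the separated molecules at ωB97M-V/def2-TZVP//B3LYP-D3(BJ)/def2-SVP in the gas phase. The fourth shows a barrier on the endo para path of 12.3 kcal/mol in electronic energy above the separated molecules at ωB97M-V/def2-TZVP//B3LYP-D3(BJ)/def2-SVP in the gas phase. Across the four, the computed values span a range of 1.5 kcal/mol between the lowest and the highest value of the barrier in electronic energy above the separated molecules at ωB97M-V/def2-TZVP//B3LYP-D3(BJ)/def2-SVP in the gas phase in the series.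

What does the change from endo to exo do within one pairing? Within the meta pair, the barrier in electronic energy above the separated molecules at ωB97M-V/def2-TZVP//B3LYP-D3(BJ)/def2-SVP in the gas phase on the endo meta path, 12.4 kcal/mol, is lower than that on the exo meta path, 13.8 kcal/mol. Within the para pair, the barrier in electronic energy above the separated molecules at ωB97M-V/def2-TZVP//B3LYP-D3(BJ)/def2-SVP in the gas phase of the exo para path and that of the endo para path lie 0.8 kcal/mol apart, which counts as about the same. Between the two exo forms, the barrier in electronic energy above the separated molecules at ωB97M-V/def2-TZVP//B3LYP-D3(BJ)/def2-SVP in the gas phase on the exo meta path, 13.8 kcal/mol, and that on the exo para path, 13.1 kcal/mol, are about the same.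

How do the products compare? The four reaction energies stand in rising order of the reaction energy in electronic energy between the separate, relaxed molecules of the two sides at ωB97M-V/def2-TZVP//B3LYP-D3(BJ)/def2-SVP in the gas phase: the endo meta path, -54.2 kcal/mol, and the exo meta path, -54.2 kcal/mol, and the exo para path, -53.9 kcal/mol, and the endo para path, -53.5 kcal/mol, about the same. The gap between the mirror-image para products can only come from the conformers computed.

There remains the pair of endo paths, which differ in the pairing of the carbons alone. For these two, the barrier in electronic energy above the separated molecules at ωB97M-V/def2-TZVP//B3LYP-D3(BJ)/def2-SVP in the gas phase of the endo meta path and that of the endo para path lie 0.1 kcal/mol apart, which counts as about the same. On the verdict, the endo para path and the endo meta path lie too close to name a winner.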